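Student: What does this step do to its bonds, and how far does its barrier depend on the kind of calculation behind it?

Tutor: Start with the groups at the reacting atoms, as the drawing has them: `CC(NO)N[CH2:8][CH2:4][NH2:9]>>[NH2+:9]=[CH-:4].CC(NO)N[CH3:8]`. Sorted by what happens to the bonds, this step stands with steps that start from one molecule, from two public data sets, recomputed alike, in which likewise a carbon-hydrogen bond forms, a carbon-carbon bond breaks, a carbon-hydrogen bond breaks and a carbon-nitrogen single bond becomes a double bond. The class takes in which changing bonds share an atom and leaves out all else in a structure; in size the members go up to 10 non-hydrogen atoms.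

The reactant is a single open chain. At its end, C4 is a methylene carbon that carries the primary amino group, N9, and two hydrogens, of which H4 is the reacting one. Its neighbour C8 is a second methylene carbon, bonded to a secondary amine nitrogen. That nitrogen is joined to a carbon bearing a methyl group and a hydroxyamino group. The C8-C4 bond breaks. The C4-H4 bond breaks too, and H4 ends up on C8, where the new bond C8-H4 forms. C4-N9 rises to a double bond. One molecule gives two. One product consists of C4 and N9 alone, joined by the double bond, with one hydrogen and a formal negative charge on C4, and two hydrogens and a formal positive charge on N9. In the other product, C8 is a methyl group on the secondary amine nitrogen.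

Electronic energies in the gas phase, barriers from the minimum at the reactant end of the path; both levels on geometries from B3LYP-D3(BJ)/def2-SVP. -0.3 kcal/mol: by so much this step's barrier moves from M06-2X/def2-TZVP, 81.2 kcal/mol, to ωB97M-V/def2-TZVP, 80.9 kcal/mol. For that change the class's median is -0.3 kcal/mol over 94 steps computed alike; eight of ten lie between -1.1 kcal/mol and +1.1 kcal/mol; this step lies inside that span. A small median move, -0.3 kcal/mol: the allowance is what to mind; for a next step computed alike expect the barrier at ωB97M-V/def2-TZVP within 1.4 kcal/mol of its barrier at M06-2X/def2-TZVP plus the class's median: eight of ten or more of the counted steps lay inside. This step's own barriers, 81.2 kcal/mol at M06-2X/def2-TZVP and 80.9 kcal/mol at ωB97M-V/def2-TZVP, differ by 0.3 kcal/mol; adding the median gives 80.9 kcal/mol and leaves 0.0 kcal/mol: within the allowance. This step is itself among the 94 steps counted.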